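In `[CH:6]#[N+:4][S-:7].C[C:5](c1cccc(OC(F)(F)F)c1)=[O:9]>>C[C@:5]1(c2cccc(OC(F)(F)F)c2)[CH:6]=[N:4][S:7][O:9]1`, the reacting carbon C6 carries one hydrogen and is joined by a triple bond to N4, which bears a formal positive charge; N4 also holds S7, which bears a formal negative charge. On the other partner, the carbonyl carbon C5 carries a methyl group and an aryl ring with a trifluoromethoxy group in its meta position, and a double bond joins C5 to O9. Two bonds form, C6-C5 and S7-O9. C5-O9 drops to a single bond, and C6-N4 ends as a double bond. The drawn product holds a five-membered ring running through C5, C6, N4, S7 and O9. As drawn, from left to right, this step is a 1,3-dipolar cycloaddition of a nitrile sulfide to a carbonyl group. This way round is one of two ways in which these two partners could add; calculation alone does not settle which way such partners take in an experiment.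

How high does the saddle point of this step lie above the complex of the two partners, and what energy separates the minima at the two ends of the path? The saddle point and the minima on both sides were optimised at B3LYP-D3(BJ)/def2-SVP, and each other level named below is a single point on those geometries. Unless the sentence names something else, read every energy as electronic energy at B3LYP-D3(BJ)/def2-SVP in the gas phase and every barrier as measured from the complex of the two partners. For the saddle point as optimised, the calculation finds a barrier of 24.9 kcal/mol above the complex of the two partners, in electronic energy at B3LYP-D3(BJ)/def2-SVP in the gas phase. The whole step carries a reaction energy that comes to -2.3 kcal/mol between the minima at the two ends of the path, in electronic energy at B3LYP-D3(BJ)/def2-SVP in the gas phase.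

Three of the other levels share one functional, each with a different basis set. The first of them yields a barrier of 28.6 kcal/mol above the complex of the two partners, in electronic energy at M06-2X/6-31G(d)//B3LYP-D3(BJ)/def2-SVP in the gas phase. For the two ends of the path, the same level yields a reaction energy that comes to -9.7 kcal/mol between the minima at the two ends of the path, in electronic energy at M06-2X/6-31G(d)//B3LYP-D3(BJ)/def2-SVP in the gas phase. How far does this barrier stand from the starting value? Set against B3LYP-D3(BJ)/def2-SVP, M06-2X/6-31G(d)//B3LYP-D3(BJ)/def2-SVP raises the barrier, counted from the complex of the two partners, by 3.7 kcal/mol; both barriers are in electronic energy in the gas phase.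

The second basis set of the series brings a barrier of 28.7 kcal/mol above the complex of the two partners, in electronic energy at M06-2X/6-311+G(d,p)//B3LYP-D3(BJ)/def2-SVP in the gas phase. The step as a whole then carries a reaction energy that comes to -6.8 kcal/mol between the minima at the two ends of the path, in electronic energy at M06-2X/6-311+G(d,p)//B3LYP-D3(BJ)/def2-SVP in the gas phase. And the distance from the starting value? Set against B3LYP-D3(BJ)/def2-SVP, M06-2X/6-311+G(d,p)//B3LYP-D3(BJ)/def2-SVP raises the barrier, counted from the complex of the two partners, by 3.8 kcal/mol; both barriers are in electronic energy in the gas phase.

The third basis set closes the series with a barrier of 28.5 kcal/mol above the complex of the two partners, in electronic energy at M06-2X/def2-TZVP//B3LYP-D3(BJ)/def2-SVP in the gas phase. Its companion for the whole step is a reaction energy that comes to -11.6 kcal/mol between the minima at the two ends of the path, in electronic energy at M06-2X/def2-TZVP//B3LYP-D3(BJ)/def2-SVP in the gas phase. What separates this barrier from the starting value? Set against B3LYP-D3(BJ)/def2-SVP, M06-2X/def2-TZVP//B3LYP-D3(BJ)/def2-SVP raises the barrier, counted from the complex of the two partners, by 3.6 kcal/mol; both barriers are in electronic energy in the gas phase.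

A final level pairs that third basis set with another functional and returns a barrier of 27.5 kcal/mol above the complex of the two partners, in electronic energy at ωB97X-D/def2-TZVP//B3LYP-D3(BJ)/def2-SVP in the gas phase. Between the two ends of the path it returns a reaction energy that comes to -11.9 kcal/mol between the minima at the two ends of the path, in electronic energy at ωB97X-D/def2-TZVP//B3LYP-D3(BJ)/def2-SVP in the gas phase. One question remains for this level: how far does its barrier stand from the starting value? Set against B3LYP-D3(BJ)/def2-SVP, ωB97X-D/def2-TZVP//B3LYP-D3(BJ)/def2-SVP raises the barrier, counted from the complex of the two partners, by 2.6 kcal/mol; both barriers are in electronic energy in the gas phase.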